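Notes to self on this relay step, for rereading later.

What the forecaster had: the structures, the bonds that change, the level, the medium and the question. What it lacked: every number of the calculation.

The step as drawn: `CC(C)(C)O[C@:6](Oc1ccccc1)([N@H+:8]1C/C(=C\c2ccccn2)C(=O)[C@H](Cc2ccccn2)C1)[O-:9].[nH:10]1cccc[c:7]1=[O:1]>>c1cc(O[C@@:6](OC(C)(C)C)([N:8]2C[C@@H](Cc3ncccc3)C(=O)/C(C2)=C/c2ccccn2)[OH:9])ccc1.[c:7]1([OH:1])cccc[n:10]1`.

What happens here is a proton relay via 2-pyridone that turns a zwitterionic tetrahedral adduct into the neutral form.

Reading the drawing. C6 carries four groups: O9, N8, a phenoxy group and a tert-butoxy group. O9 bears a formal negative charge, N8 bears a formal positive charge, and H8 sits on N8. The positively charged nitrogen belongs to a six-membered ring, and that ring carries a ketone group and two side chains ending in pyridine rings. The pyridone has H10 on N10 and O1 doubly bonded to C7. Two bonds form, O9-H10 and H8-O1. Two break, N8-H8 and N10-H10. Neither product carries a formal charge.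

Now the forecast, told as reasoning. The forecaster pictured the pyridone as a two-point shuttle across the substrate. N10 would give H10 to O9, while O1 would take H8 from N8. The forecaster expected both transfers to run through one cyclic array, concerted but clearly asynchronous. The forecaster reasoned that the heavy atoms would need only slight reorganisation, and it judged that this would keep the barrier down. The forecaster thought that O9 would act as a hard alkoxide and pull strongly on H10. It reasoned that O9 would be more basic than the deprotonated N10, so H10 should have moved slightly past the midpoint toward O9 at the transition state. The forecaster argued that an early transition state would speak against complete transfer. Even so, the strong basicity of O9 should favour a shorter bond to oxygen than to nitrogen.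

Now the calculation.

The source of both geometries and energies is OrbMol v2 (a neural network potential). One convention for these notes: energies are gas-phase electronic energy, counted from the starting minimum, except where stated; at the start of the path the molecules form a single complex.

Energies next. Across the step the calculation returns a -0.9 kcal/mol reaction energy from one end of the path to the other, where the products lie together as one complex. As for the height of the step, it has a barrier that comes to 5.8 kcal/mol. The blind forecast of 2.5 kcal/mol for the barrier ended up 3.3 kcal/mol too low. The path began from one initial conformer.

On to the structures. The reactant side has an N8-H8 length of 1.04 Å at the reactant end and N10-H10 at 1.05 Å at the reactant end of the path. The product side has O9-H10 at 0.99 Å at the path's end and H8-O1 at 1.00 Å at the product end of the path.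

For the picture at the saddle point, one definition is needed. Wiberg bond orders stem from GFN2-xTB. The saddle point shows N8-H8 with a bond order of 0.69 at the saddle and N10-H10 with a bond order of 0.35. Beside these stand O9-H10 with a bond order of 0.52 and H8-O1 with a bond order of 0.20. Two carbon-oxygen bonds belong here as well: C6-O9 with a bond order of 1.13 and O1-C7 with a bond order of 1.39.

Then the distances, with the two bonds to H8 taken up here. The optimised structure has an N8-H8 separation of 1.10 Å at the transition state and H8-O1 at 1.48 Å at the saddle.

Last come the two bonds to H10. On the pyridone side the calculation places N10-H10 at 1.36 Å in the transition state. The guess of 1.32 Å for N10-H10 ended up 0.04 Å too short. On the substrate side stands O9-H10 at 1.15 Å at the saddle. The guess of 1.17 Å for O9-H10 proved 0.02 Å too long. The potential was built to copy ωB97M-V in def2-TZVPD. A correction fitted to DFT on steps of this kind lowered the energy of the saddle point by three tenths of a kcal/mol.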